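The reactant `C[Si](C)(C)O[C:2]1=[CH:8][CH:1]=[CH:3]C[CH2:9]1` is a six-membered carbocycle that carries a trimethylsiloxy group on C2. On one side of C2 stands C9, a saturated ring carbon that bears H9. On the other side a conjugated diene starts at C2 and passes through C8 and C1 to C3. One further methylene group joins C3 to C9 and closes the ring. In the product `C[Si](C)(C)O[C:2]1=[CH:9]C[CH2:3][CH:1]=[CH:8]1` the former H9 sits on C3, and the diene is drawn from C9 through C2 and C8 to C1, with the siloxy group still on C2. Reading the two drawings side by side gives the bond changes. H9-C9 breaks. H9-C3 forms. C9-C2 rises to a double bond and C8-C1 rises to a double bond. C2-C8 drops to a single bond and C1-C3 drops to a single bond.

From the structures alone, the forecaster pictured a hydrogen shift across the diene within a cyclic array of six electrons. It reasoned that the ring keeps the two carbon ends of the migration near each other. The hydrogen was expected to bridge these two carbons roughly midway in a single transition state, so the loss of the old bond and the making of the new one would go together in one continuous stage. The forecaster argued that both sides of the equation are conjugated dienes that differ only in the place of the siloxy group, so the transition state should lie centrally on the path. On the height of the barrier the forecaster thought that the siloxy oxygen would soften the cost somewhat, but it judged that the intrinsic price of moving a hydrogen through such an array would remain.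

The path is now followed from the reactant end. For everything below, the level is B3LYP-D3(BJ)/def2-SVP in the gas phase and the energies are given in electronic energy, unless something else is named; a barrier is counted from the minimum at the reactant end of the path; also, bond orders are Wiberg bond orders in the IAO basis. The thing to look at near the start of the stretch is the position of H9 between its two carbons: at 7% of the stretch of the path in which the bonds change the electronic energy at B3LYP-D3(BJ)/def2-SVP in the gas phase is 21.1 kcal/mol above the minimum at the reactant end of the path, with H9-C3 at 2.00 Å (bond order 0.05), H9-C9 at 1.13 Å (0.86). Where is the top of the path? In the calculation the transition state comes at 50% of the stretch of the path in which the bonds change. Its height comes out as a barrier of 45.0 kcal/mol in electronic energy above the minimum at the reactant end of the path at B3LYP-D3(BJ)/def2-SVP in the gas phase. A single-point energy on the same geometry gives a barrier of 46.2 kcal/mol in electronic energy above the minimum at the reactant end of the path at ωB97M-V/def2-TZVP//B3LYP-D3(BJ)/def2-SVP in the gas phase. As to this height, the blind forecast of 34.0 kcal/mol for the barrier in electronic energy above the minimum at the reactant end of the path at B3LYP-D3(BJ)/def2-SVP in the gas phase lies 11.0 kcal/mol under the calculated value. Beyond the top the same two distances from H9 are the ones to watch: at 71% of the stretch of the path in which the bonds change the electronic energy at B3LYP-D3(BJ)/def2-SVP in the gas phase is 36.6 kcal/mol above the minimum at the reactant end of the path, with H9-C3 at 1.28 Å (bond order 0.71), H9-C9 at 1.75 Å (0.17). Now the sequence of the two bonds to hydrogen. The blind forecast that the two bonds would change together along the path holds: along the path H9-C9 and H9-C3 change together. On the location of the saddle point, the forecast that the transition state would be central holds: judged by how far the bond changes have come, the transition state is central. The forecast that the path would run in one stage holds: the path runs in one stage.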